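In the diazo compound `CC[CH:5]=[N+:3]=[N-:7]`, carbon C5 bears an ethyl group and one hydrogen and is bonded to N3, which in turn is bonded to the terminal nitrogen N7. In the alkyne `[CH:9]#[C:8]c1ncco1`, the terminal carbon C9 bears one hydrogen, while the internal carbon C8 bears an oxazole ring, attached through the ring carbon that lies between oxygen and nitrogen. The reaction as drawn is `CC[CH:5]=[N+:3]=[N-:7].c1coc([C:8]#[CH:9])n1>>CC[C@@H:5]1[N:3]=[N:7][C:8](c2ncco2)=[CH:9]1`. As drawn, from left to right, this step is a 1,3-dipolar cycloaddition of a diazo compound to an alkyne. C5-C9 and N7-C8 form, and a five-membered ring closes with C5 as its saturated carbon.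

The forecaster reasoned that the ethyl group on C5 would have a small net effect on the barrier. It expected the oxazole ring on C8 to lower the empty orbital of the alkyne and speed the step. The forecaster thought that bending the linear alkyne would count against the step. For the reaction energy, the forecaster reasoned that two pi bonds would be traded for two new sigma bonds and that the new ring double bond would stay conjugated with the oxazole ring. The step should therefore release energy.

What follows is electronic energy at ωB97M-V/def2-TZVP on geometries from B3LYP-D3(BJ)/def2-SVP in the gas phase wherever nothing else is named, with each barrier counted from the separated molecules. Here the calculation gives a barrier in electronic energy above the separated molecules at ωB97M-V/def2-TZVP//B3LYP-D3(BJ)/def2-SVP in the gas phase that comes to 10.9 kcal/mol. The blind forecast of 14.0 kcal/mol for the barrier in electronic energy above the separated molecules at ωB97M-V/def2-TZVP//B3LYP-D3(BJ)/def2-SVP in the gas phase came out 3.1 kcal/mol too high.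

The separated molecules are one possible zero, and the complex of the two partners is another. This second starting point carries a barrier in electronic energy above the complex of the two partners at ωB97M-V/def2-TZVP//B3LYP-D3(BJ)/def2-SVP in the gas phase that comes to 15.0 kcal/mol. The distance between the two zeros can also be read at the level of the geometries. Counted from the complex of the two partners the barrier in electronic energy at B3LYP-D3(BJ)/def2-SVP in the gas phase is 6.2 kcal/mol higher than counted from the separated molecules. Keep basis-set superposition in mind: with a double-zeta basis, partners that sit close use each other's basis functions, so the complex and the saddle point both come out a few kcal/mol too low relative to the separated molecules.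

The next thing to vary is the level of theory, with the structures left untouched. With the saddle point and the minima on both sides kept as optimised at B3LYP-D3(BJ)/def2-SVP, the barrier in electronic energy above the separated molecules in the gas phase comes to 7.3 kcal/mol at B3LYP-D3(BJ)/def2-SVP, 6.0 kcal/mol at B3LYP-D3(BJ)/6-31G(d), 10.1 kcal/mol at M06-2X/6-311+G(d,p), 10.3 kcal/mol at ωB97X-D/def2-SVP and 10.9 kcal/mol at ωB97M-V/def2-TZVP. Three shifts against the level of the geometries complete the comparison. In electronic energy in the gas phase, the change from B3LYP-D3(BJ)/def2-SVP to B3LYP-D3(BJ)/6-31G(d)//B3LYP-D3(BJ)/def2-SVP lowers the barrier, counted from the separated molecules, by 1.3 kcal/mol. Next, in electronic energy in the gas phase, the change from B3LYP-D3(BJ)/def2-SVP to M06-2X/6-311+G(d,p)//B3LYP-D3(BJ)/def2-SVP raises the barrier, counted from the separated molecules, by 2.8 kcal/mol. Finally, in electronic energy in the gas phase, the change from B3LYP-D3(BJ)/def2-SVP to ωB97X-D/def2-SVP//B3LYP-D3(BJ)/def2-SVP raises the barrier, counted from the separated molecules, by 3.0 kcal/mol.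

What remains is where the step leads. The path ends with a reaction energy in electronic energy between the minima at the two ends of the path at ωB97M-V/def2-TZVP//B3LYP-D3(BJ)/def2-SVP in the gas phase that comes to -57.9 kcal/mol. The path also carries a reaction energy in electronic energy between the minima at the two ends of the path at B3LYP-D3(BJ)/def2-SVP in the gas phase that comes to -52.9 kcal/mol. The step has a reaction energy in electronic energy between the separate, relaxed molecules of the two sides at ωB97M-V/def2-TZVP//B3LYP-D3(BJ)/def2-SVP in the gas phase that comes to -62.1 kcal/mol. The blind forecast of -49.0 kcal/mol for the reaction energy in electronic energy between the separate, relaxed molecules of the two sides at ωB97M-V/def2-TZVP//B3LYP-D3(BJ)/def2-SVP in the gas phase came out 13.1 kcal/mol too high.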